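Reading `O=C(C(F)(F)F)[C:5]#[N+:9][S-:2].CC(C)(C)[C:7]#[CH:4]>>CC(C)(C)[c:7]1[s:2][n:9][c:5](C(=O)C(F)(F)F)[cH:4]1`, the bonds to be made are C5-C4 and S2-C7, and nothing breaks outright. As drawn, from left to right, this step is a 1,3-dipolar cycloaddition of a nitrile sulfide to an alkyne. The nitrile sulfide is a chain of three atoms: C5, N9 and S2. C5 is joined to N9 by a triple bond, N9 carries a formal positive charge, and S2, the terminal atom, carries a formal negative charge. C5 bears a trifluoroacetyl group: its carbonyl carbon is bonded directly to C5 and carries the trifluoromethyl group. S2 has no substituent. The alkyne is a terminal one, with C4 and C7 joined by a triple bond. C4 bears one hydrogen, and C7 bears a tert-butyl group, a quaternary carbon with three methyl groups. The pairing as drawn is specific: C5, the carbon end of the chain, meets C4, the alkyne carbon with the hydrogen, and S2, the sulfur end, meets C7, the alkyne carbon with the tert-butyl group. Both ends of the three-atom chain bond to the two alkyne carbons, so a ring closes. C5-N9 and C4-C7, both triple as drawn in the reactants, are ring bonds in the product. New in the product is a neutral five-membered isothiazole ring of S2, N9, C5, C4 and C7, with the formal charges gone. C5 now bears the trifluoroacetyl group and C4, its ring neighbour C7 bears the tert-butyl group and S2, and C4 keeps its hydrogen between the two substituted ring carbons. Barriers from the complex of the two partners, in electronic energy, in the gas phase, on geometries optimised at B3LYP-D3(BJ)/def2-SVP. The two molecules first bind to a complex that lies 7.1 kcal/mol below them at B3LYP-D3(BJ)/def2-SVP; the saddle point lies above that complex and 0.9 kcal/mol below the separated molecules: hence the barriers here count from the complex. One caution: in a basis of this size each partner borrows the other's basis functions once the two are close, which lowers the complex and the transition state by a few kcal/mol against the separated molecules (basis-set superposition). At B3LYP-D3(BJ)/def2-SVP this step's barrier is 6.2 kcal/mol, at ωB97M-V/def2-TZVP 10.0 kcal/mol: a move by +3.8 kcal/mol. Of its class 363 steps are computed alike: for them that move has a median of +2.1 kcal/mol, and eight of ten lie between +0.8 kcal/mol and +3.1 kcal/mol: this step lies over the upper end of that span. For a next step of this class computed alike: add the class's median to the barrier at B3LYP-D3(BJ)/def2-SVP and allow for 1.3 kcal/mol: in eight of ten or more of these steps the sum lay that near the barrier at ωB97M-V/def2-TZVP. For this step the sum is 8.3 kcal/mol and the barrier at ωB97M-V/def2-TZVP 10.0 kcal/mol: 1.7 kcal/mol apart, outside the allowance; taken as it is, the barrier at B3LYP-D3(BJ)/def2-SVP misses that at ωB97M-V/def2-TZVP by 3.8 kcal/mol; this step is one of the 363 steps counted.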